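Student: What happens to the four-membered ring of this molecule when it opens, and what does it cost?

Tutor: Let us take it slowly and begin at the reactant end of the path, before any bond has started to change. The molecule there is `COC[C@@H:8]1[CH:7]=[C:9](C(F)(F)F)[O:6]1`. It holds one ring, and that ring has four atoms. Going round it we meet O6, C8, C7 and C9, and then O6 again. C7 and C9 share the double bond of the ring. C9 carries the trifluoromethyl group as well as O6. C8 carries the methoxymethyl group and a hydrogen, and it is the one stereocentre of the molecule. C7 carries only a hydrogen besides its two ring neighbours.

Now read the other side of the arrow, `COC/[CH:8]=[CH:7]/[C:9](C(F)(F)F)=[O:6]`. There is no ring any more, and the stereocentre is gone. C9 is now a ketone carbon, with O6, C7 and the trifluoromethyl group around it. Set the two drawings side by side and the changes can be named bond by bond. O6-C8 breaks. O6-C9 rises to a double bond. C7-C8 rises to a double bond. C9-C7 drops to a single bond. The double bond between C7 and C8 is drawn trans, with C9 and the methoxymethyl group across from each other. The step drawn here, read from left to right, is a four-electron ring opening of a 2H-oxete. The path runs in one stage.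

Two conventions come in here. What follows is electronic energy at B3LYP-D3(BJ)/def2-SVP in the gas phase wherever nothing else is named, with each barrier counted from the minimum at the reactant end of the path. As for the bonds, by bond order is meant the Wiberg bond order in the IAO basis, by charge the IAO charge.

Take O6-C8 as the bond to watch on the climb. The point at 48% of the stretch of the path in which the bonds change has an electronic energy at B3LYP-D3(BJ)/def2-SVP in the gas phase of 22.1 kcal/mol above the minimum at the reactant end of the path, with 1.97 Å for O6-C8 (bond order 0.56). Where does the transition state lie? The transition state comes at 55% of the stretch of the path in which the bonds change. How high is that saddle point? The climb comes out as a barrier of 22.4 kcal/mol in electronic energy above the minimum at the reactant end of the path at B3LYP-D3(BJ)/def2-SVP in the gas phase. Beside it stands a barrier of 24.7 kcal/mol in electronic energy above the minimum at the reactant end of the path at ωB97M-V/def2-TZVP//B3LYP-D3(BJ)/def2-SVP in the gas phase. How far has the bond change come there? Judged by how far the bond change has come at the transition state, 50% (under 40% early, over 60% late), the transition state is central; the per cent of the stretch says where it lies on the way, which is another measure. By which point has O6-C8 made half of its change? O6-C8 has made half of its change by 55% of the stretch of the path in which the bonds change.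

Stay with O6-C8 past the saddle point. The point at 93% of the stretch of the path in which the bonds change has an electronic energy at B3LYP-D3(BJ)/def2-SVP in the gas phase of 11.8 kcal/mol above the minimum at the reactant end of the path, with 2.27 Å for O6-C8 (bond order 0.14). At 93% of that stretch the path is not yet at its end: the energy there lies 38.1 kcal/mol above the minimum at the product end of the path. For the step the calculation finds a reaction energy of -26.3 kcal/mol in electronic energy between the minima at the two ends of the path at B3LYP-D3(BJ)/def2-SVP in the gas phase.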